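`CC(C)(C)[C:2]1=[CH:11][C@:8]2(Cl)[C:5](=O)[O:1][C@H:4]1[CH:7]=[CH:9]2>>O=[C:5]=[O:1].CC(C)(C)[c:2]1[cH:4][cH:7][cH:9][c:8](Cl)[cH:11]1`

`O=[C:5]1[O:1][C@H:4]2[CH:7]=[CH:9][C@:8]1(Cl)[CH:11]=[C:2]2c1ccccn1>>O=[C:5]=[O:1].Cl[c:8]1[cH:9][cH:7][cH:4][c:2](-c2ccccn2)[cH:11]1`

The two reactions drawn here belong to one class: read from left to right, each is a retro-Diels-Alder loss of carbon dioxide from the bicyclic adduct of a 2-pyrone and an alkyne.

Same in both the tert-butyl member and the 2-pyridyl member: a bicyclic lactone with two bridgehead carbons, C4 and C8. Three bridges connect them: through C2 and C11, through C7 and C9, and through O1 and C5. Each all-carbon bridge holds a carbon-carbon double bond, C11-C2 in one and C9-C7 in the other. The remaining bridge is the ester link, with C5 as the carbonyl carbon, bonded to O1 and C8. C8 carries the chlorine; C4 carries a hydrogen.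

Bond changes, identical for both members: two bonds break, C8-C5 and C4-O1, and no bond forms between atoms that were apart. O1-C5 rises to a double bond, and C5 leaves with its two oxygens as carbon dioxide. The carbons left behind, C2, C4, C7, C9, C8 and C11, make up a benzene ring.

The one difference is the group on C2: a tert-butyl group in the tert-butyl member and, in the 2-pyridyl member, a pyridine ring attached through its carbon next to nitrogen. C2 is an end of neither breaking bond. It is directly bonded to C4, which loses O1, and C11 separates it from C8, which loses C5.

Products: carbon dioxide from both, plus a benzene ring with chlorine on C8 and the group on C2, with C11 between those two carbons.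

No structure is optimised anew in the solvent model: the geometries are the gas-phase ones; at 1.0 kcal/mol or less a gap counts as too close to call; the zero of both barriers is the reactant at its lowest located minimum; all barriers here are electronic energies from one level, B3LYP-D3(BJ)/def2-SVP.

The tert-butyl member comes to a barrier of 14.6 kcal/mol in the gas phase, the 2-pyridyl member to one of 15.9 kcal/mol, a gap of 1.3 kcal/mol with the tert-butyl member as the lower.

The tert-butyl member's barrier stands at 14.3 kcal/mol and the 2-pyridyl member's at 15.4 kcal/mol in a conductor-like polarizable continuum model of toluene: the two lie 1.1 kcal/mol apart, and the tert-butyl member has the lower barrier.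

From the gas phase to the conductor-like model of toluene the tert-butyl member's barrier moves by -0.3 kcal/mol and the 2-pyridyl member's by -0.5 kcal/mol; taken as the 2-pyridyl member's barrier less the tert-butyl member's, the gap is +1.3 kcal/mol in the gas phase and +1.1 kcal/mol in the conductor-like model of toluene, a move of 0.2 kcal/mol.

Taking the counted pairs of the class together, 329 pairs of 247 reactions, a single barrier moves by a median of 0.5 kcal/mol, the gap of a pair by a median of 0.2 kcal/mol, signs left aside; eight of ten gaps stay within 0.4 kcal/mol; 129 of the pairs have a gap that is called in the gas phase: in the conductor-like model of toluene the order is kept in 115 of these, turned round in none and too close to call in 14; the class's count takes in this pair too.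

For a further pair of this class, the estimate of the gap in the conductor-like model of toluene is the gap in the gas phase, to within 0.4 kcal/mol in eight cases of ten; against a gap's 0.2 kcal/mol, a barrier's own median move is 0.5 kcal/mol: twice as much or more; these numbers are on the change of medium alone, not on how true the continuum model is.

This pair's gap moves by 0.2 kcal/mol, within the allowance of 0.4 kcal/mol; the pair's order holds: the tert-butyl member has the lower barrier in the gas phase and in the conductor-like model of toluene.

How often such an estimate holds was counted on some computed cases of the class; for further cases it may hold less often.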